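Bonds to track in `O=[C:1]1[CH2:5][C@:2](c2ccccc2)(c2ccncc2)[O:8]1>>O=[C:1]=[O:8].c1ccc([C:2](c2ccncc2)=[CH2:5])cc1`: C5-C1 breaks and C2-O8 breaks, and both lie in the ring of the reactant. As drawn, from left to right, this step is a loss of carbon dioxide from a beta-lactone ([2+2] cycloreversion to an alkene).

Left side, one molecule: `O=[C:1]1[CH2:5][C@:2](c2ccccc2)(c2ccncc2)[O:8]1`, the beta-lactone. Its ring has four members. C1 is the carbonyl carbon: it bears the unlabelled, doubly bonded oxygen and is tied to C5 on one side and to the ring oxygen O8 on the other. C5 is a methylene carbon with two hydrogens. C2 sits between C5 and O8 and carries no hydrogen; its other two substituents are a phenyl ring and a pyridine ring, the pyridine joined through the carbon opposite its nitrogen. With four different substituents, C2 is a stereocentre, drawn with a defined configuration.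

Right side, two molecules: `O=[C:1]=[O:8]` and `c1ccc([C:2](c2ccncc2)=[CH2:5])cc1`. One is carbon dioxide, made up of C1, O8 and the carbonyl oxygen, and in it O8-C1 rises to a double bond. The other is an alkene, in which C5-C2 rises to a double bond. Neither double bond joins atoms that were apart in the reactant: C5 and C2 were already neighbours, and so were O8 and C1. The four-membered ring is gone. In the alkene, C5 is a methylene end, and C2 carries both rings and is a trigonal centre with two identical bonds' worth of partner in C5.

The geometries come from B3LYP-D3(BJ)/def2-SVP and stay the same at both levels; by reaction energy is meant the difference between the separate, relaxed molecules of the two sides; the energies are electronic, in the gas phase. This step's reaction energy reads -16.4 kcal/mol at B3LYP/def2-SVP and -12.1 kcal/mol at B3LYP-D3(BJ)/def2-SVP: the reaction energy shifts by +4.3 kcal/mol. In this class, with 172 steps counted, the same change of level shifts the reaction energy by +4.2 kcal/mol in the median, by +3.4 kcal/mol to +4.8 kcal/mol in eight of ten; this step is among those counted and lies inside that span. For a further step of this class, add 4.2 kcal/mol to the value at B3LYP/def2-SVP, and the result estimates that step's reaction energy at B3LYP-D3(BJ)/def2-SVP; 0.8 kcal/mol is the margin, as far as that span reaches from the median; such a margin covers the move from one level to the other and says nothing of the error left at the second. For this step the rule yields -16.4 kcal/mol plus 4.2 kcal/mol, that is -12.2 kcal/mol; at B3LYP-D3(BJ)/def2-SVP the calculation gives -12.1 kcal/mol; the difference, 0.1 kcal/mol, is inside the margin.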